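Both reactions start from the same ylide, `[CH2:4]=[NH+:6][CH2-:2]`, a chain of three atoms with C4 and C2 at its ends and N6 in the middle. The first reaction is drawn as `[CH2:4]=[NH+:6][CH2-:2].CCOC(=O)[CH:9]=[C:3](C)C>>CCOC(=O)[C@@H:9]1[CH2:4][NH:6][CH2:2][C:3]1(C)C`. Its alkene has two methyl groups on C3, while C9 carries one hydrogen and the ethoxycarbonyl group. In the second alkene, `CCO[CH:9]=[C:3](C)C`, an ethoxy group stands on C9 in place of the ethoxycarbonyl group, and the rest of the alkene is unchanged.

The varied group therefore sits directly on a reacting atom. Two bonds form, C4-C9 and C2-C3, and a ring of five atoms closes. C3, with its two methyl groups, stands next to the varied position.

What might that one change do? The forecaster reasoned that the ylide would have a high filled frontier orbital and would pair best with an alkene whose empty frontier orbital lay low. The ethoxycarbonyl group should lower that empty orbital and, the forecaster mistakenly thought, polarise the alkene for attack by C4 at C9, though that group in fact makes C3 the electrophilic end of the alkene. The ethoxy group should raise both frontier orbitals and leave two electron-rich partners mismatched. The forecaster expected the ethoxycarbonyl member to have the lower barrier and guessed a margin for it.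

Here the level is ωB97M-V/def2-TZVP//B3LYP-D3(BJ)/def2-SVP in the gas phase, energies are told in electronic energy and a barrier is measured from the separated molecules, save where something else is named. As to the order of the two barriers, the blind forecast that the ethoxycarbonyl member would have the lower barrier holds: the barrier in electronic energy above the separated molecules at ωB97M-V/def2-TZVP//B3LYP-D3(BJ)/def2-SVP in the gas phase for the ethoxy member, 4.8 kcal/mol, is higher than that for the ethoxycarbonyl member, -4.4 kcal/mol. The blind forecast of 6.0 kcal/mol for the gap by which the ethoxycarbonyl member would lie below the other, both barriers taken in electronic energy above the separated molecules at ωB97M-V/def2-TZVP//B3LYP-D3(BJ)/def2-SVP in the gas phase, came out 3.2 kcal/mol too small. Between the two members, the barrier in electronic energy above the separated molecules at ωB97M-V/def2-TZVP//B3LYP-D3(BJ)/def2-SVP in the gas phase of the ethoxy member lies 9.2 kcal/mol above that of the ethoxycarbonyl member.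

How far along the path does each transition state stand? By bond order is meant the Wiberg bond order in the IAO basis, by charge the IAO charge, at B3LYP-D3(BJ)/def2-SVP. The transition state is early in both members. The mean share of their change in bond order that the two forming bonds have made at the transition state of the ethoxy member, 27%, is larger than that at the transition state of the ethoxycarbonyl member, 20%.

How evenly do the two forming bonds share that change? At the transition state of the ethoxy member, C2-C3 and C4-C9 are about equally far along. The synchronicity at the transition state of the ethoxycarbonyl member, 0.71, is smaller than that at the transition state of the ethoxy member, 0.99.

Where does each reaction end? The two products differ only in the group on C9, and each holds the closed ring with its nitrogen. The reaction energy in electronic energy between the separate, relaxed molecules of the two sides at ωB97M-V/def2-TZVP//B3LYP-D3(BJ)/def2-SVP in the gas phase for the ethoxycarbonyl member, -70.6 kcal/mol, and that for the ethoxy member, -70.5 kcal/mol, are about the same.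

What do the reacting atoms carry at the transition state? The varied group stands on C9, and that atom is the place to start. The charge on C9 at the transition state of the ethoxy member, 0.02 e, is more positive than that at the transition state of the ethoxycarbonyl member, -0.25 e. C3 is its partner in the drawn double bond. The charge on C3 at the transition state of the ethoxy member, -0.04 e, is more negative than that at the transition state of the ethoxycarbonyl member, 0.06 e. On the ylide, C2 is the end that meets C3. The charge on C2 at the transition state of the ethoxycarbonyl member, -0.29 e, and that at the transition state of the ethoxy member, -0.28 e, are about the same. C4 is the end that meets C9. The charge on C4 at the transition state of the ethoxycarbonyl member, -0.27 e, is more positive than that at the transition state of the ethoxy member, -0.32 e.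

Does the charge on C4 go along with the barrier in this pair?

In this pair the lower barrier in electronic energy above the separated molecules at ωB97M-V/def2-TZVP//B3LYP-D3(BJ)/def2-SVP in the gas phase goes with the less negative charge on C4 at the transition state.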